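`COC(=O)C[C@@:1]1(C(F)(F)F)[CH2:4][C:8](=O)[O:3]1`

The bonds to break here are C4-C1 and O3-C8, in this step as drawn: `COC(=O)C[C@@:1]1(C(F)(F)F)[CH2:4][C:8](=O)[O:3]1>>COC(=O)C[C:1](C(F)(F)F)=[O:3].O=[C:8]=[CH2:4]`. The step drawn here, read from left to right, is a [2+2] cycloreversion of a beta-lactone to a ketene and a carbonyl compound.

The starting material, `COC(=O)C[C@@:1]1(C(F)(F)F)[CH2:4][C:8](=O)[O:3]1`, is a ring of four atoms, three carbons and one oxygen, and that oxygen is bonded to the carbonyl carbon of the lactone. C1 is the ring carbon bonded to O3, and it is drawn as a stereocentre. It carries a trifluoromethyl group and a methylene bearing a methyl ester. C4 is a ring methylene between C1 and C8. C8 is the lactone carbonyl carbon, with its own carbonyl oxygen outside the ring. Cutting the two bonds named above gives two separate molecules. One is the keto ester `COC(=O)C[C:1](=[O:3])C(F)(F)F`. There C1-O3 rises to a double bond, so C1 is a ketone carbon bonded to the trifluoromethyl group and the ester-bearing methylene, and it is no longer a stereocentre. The other is ketene, `[CH2:4]=[C:8]=O`. There C4-C8 rises to a double bond, so C4 is a terminal methylene and C8 has a double bond to each of its two neighbours. Neither product holds a bond between atoms that were unbonded in the ring.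

By reaction energy is meant the difference between the separate, relaxed molecules of the two sides; the comparison is of electronic energies in the gas phase; both levels are run on one set of geometries, from B3LYP-D3(BJ)/def2-SVP. From M06-2X/def2-TZVP to ωB97M-V/def2-TZVP this step's reaction energy goes from 34.9 kcal/mol to 36.0 kcal/mol; that is a shift of +1.1 kcal/mol. Among the 167 steps counted for this class, shifts run from +1.0 kcal/mol to +2.1 kcal/mol in eight cases of ten, with a median of +1.6 kcal/mol; this step, one of those counted, lies inside that span. For a further step of this class, the reaction energy at ωB97M-V/def2-TZVP is estimated as the one at M06-2X/def2-TZVP plus 1.6 kcal/mol, with a margin of 0.6 kcal/mol, that span's farthest reach from its median; that margin is on the change of level alone. This step by the rule: 34.9 kcal/mol plus 1.6 kcal/mol comes to 36.5 kcal/mol; the value computed at ωB97M-V/def2-TZVP is 36.0 kcal/mol, a gap of 0.5 kcal/mol, inside the margin.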